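Across the step every atom keeps its partners, and the start and the end are drawn alike. `c1([cH:7][c:2]2[c:1](-[c:9]3[c:10]([C:6]#N)ccc[cH:8]3)[cH:3][nH]c2nc1)-c1cnn(C)c1` (case A) carries a benzene ring with a cyano group on the five-membered ring of a fused pyrrole and pyridine pair, and its pyridine ring holds a methylated pyrazole. `c1(sc2c(CCNC2)n1)C(Nc1cc[cH:17][c:14]([c:13]1C#N)-[c:15]1[c:18]2[cH:16]nn(c2cc[cH:11]1)C)=O` (case B) carries a benzene ring with a cyano group on the six-membered ring of a methylated indazole, and its benzene ring also holds an amide leading to a thiazole fused with a saturated nitrogen ring. In each the step is the passage of two linked aromatic rings through a common plane. The two moving parts share one pattern, with a cyanobenzene on one side and a fused aromatic pair of rings on the other. They part at the ring that holds the axis, five-membered in the first molecule and six-membered in the second. OrbMol v2 (a neural network potential) provided energies and structures. In the first drawing, H7 sits on the pyridine carbon bonded to C2, and C3 is bonded to the ring nitrogen of the pyrrole. Of the four atoms beside the axis of case A, C10 bears a cyano group, C8 bears a hydrogen, C2 belongs to a fused ring and C3 bears a hydrogen. Going through the plane brings C10 of case A past C3 and C8 past C2. At the saddle point the twist about C9-C1 of case A comes to 0°; it is about 40° in the form it leaves and about 40° in the form it reaches. On the edge where C10 of case A faces C3, the closest contact at the saddle point is C6···H3 at 2.31 Å, and at the transition state, where C8 of case A meets C2, H8···H7 is down to 1.81 Å. In the form it leaves the angle C9-C1-C3 of case A is 128°, at the saddle point 126°, in the form it reaches 127°. C9-C1 of case A keeps the value 1.47 Å from start to end. The pyrazole stands on the pyridine ring, away from the moving part. Gas-phase electronic energy is meant, measured from the first minimum. The turn passes through a saddle point 3.3 kcal/mol above the start for case A. Each barrier comes from one starting conformer only. End minus start of case A comes to 0.1 kcal/mol, and the two count as level. The potential approximates ωB97M-V in def2-TZVPD. In the second drawing, the carbon bonded to C18 in the five-membered ring bears H16, and the amide stands on the cyanobenzene ring, away from the moving part. Around C15-C14 of case B, C18 belongs to a fused ring, C11 bears a hydrogen, C13 bears a cyano group and C17 bears a hydrogen. In the flat form of case B C18 lines up with C17, and C11 with C13. The angle between the two ring planes of case B is about 50° in the form it leaves, 0° in the transition structure and about 50° in the form it reaches. Where C18 of case B passes C17, H16···H17 closes to 1.74 Å in the transition structure. The turn here takes a climb of 9.7 kcal/mol to the saddle point for case B. End minus start of case B comes to 0.1 kcal/mol, and the two count as level. One way over the top was computed in each molecule, and others may exist. Set side by side, the two climbs read as follows. Case A passes over a barrier 6.4 kcal/mol lower than that of case B. The amide arm and the saturated ring appear in the second drawing alone, the pyrazole in the first alone. These are different molecules, so a gap in barrier need not come from the axis alone.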